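`CC/[N:1]=[CH:4]/[CH:8]=[C:9](/C)[O:2][SiH:3](C)C`

N1-Si3 forms in the reaction `CC/[N:1]=[CH:4]/[CH:8]=[C:9](/C)[O:2][SiH:3](C)C>>CC[N:1](/[CH:4]=[CH:8]\[C:9](C)=[O:2])[SiH:3](C)C`. O2-Si3 breaks in the same step. The step drawn here, read from left to right, is a 1,5-shift of a silyl group from oxygen to nitrogen. The reactant is an open chain that joins an imine to a silyl enol ether, with the atoms in the sequence N1, C4, C8, C9, O2. N1-C4 and C8-C9 are drawn double, and C4-C8 and C9-O2 are drawn single. N1 bears an ethyl group and has no bond to silicon on this side. C4 and C8 each carry one hydrogen, and C9 carries a methyl group. O2 is bound to Si3, a silicon bearing one hydrogen and two methyl groups. Across C8-C9 as drawn, O2 stands cis to C4. The product is an enamine and a ketone in one chain. Si3 passes from O2 to N1, which now has three single bonds, to the ethyl group, C4 and Si3. N1-C4 drops to a single bond, C4-C8 rises to a double bond, C8-C9 drops to a single bond and C9-O2 rises to a double bond. C9 is now the carbonyl carbon of the ketone, with O2 as its oxygen. Across C4-C8 as drawn, N1 stands cis to C9. The energies are electronic, in the gas phase; one set of geometries, optimised at B3LYP-D3(BJ)/def2-SVP, serves both levels; a reaction energy is the difference between the reactant and the product, each at its lowest located minimum. From M06-2X/def2-TZVP to ωB97M-V/def2-TZVP this step's reaction energy goes from 0.1 kcal/mol to -1.4 kcal/mol: the reaction energy shifts by -1.5 kcal/mol; the reaction energy's sign turns between the two levels. Among the 66 steps counted for this class, the median shift is -1.4 kcal/mol and eight of ten fall between -2.1 kcal/mol and -0.7 kcal/mol; this step is among those counted and lies inside that span. On a further step of the class, take 1.4 kcal/mol off its reaction energy at M06-2X/def2-TZVP to estimate the one at ωB97M-V/def2-TZVP, give or take 0.7 kcal/mol, that span's farthest reach from its median; the margin tells how well the one level can stand in for the other in this class, not how accurate either is. This step by the rule: 0.1 kcal/mol less 1.4 kcal/mol comes to -1.3 kcal/mol; at ωB97M-V/def2-TZVP the calculation gives -1.4 kcal/mol; 0.1 kcal/mol apart, inside the margin.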